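Groups on the reacting atoms first, read off the drawing: `c1cc(CNc2nc(nc3c2cccc3)-c2cc(c(c([c:3]2)OC[CH:5]=[CH2:8])O)O)cc(c1F)F>>c1(O)c(O)cc(-c2nc3c(cccc3)c(n2)NCc2cc(F)c(F)cc2)[c:3]2[C@H:5](COc21)[CH2:8]`. C3 is a ring carbon carrying no substituent, with the quinazoline-bearing carbon on one side and the carbon bearing the allyloxy oxygen on the other. C5 is the inner alkene carbon, bonded to the methylene next to that oxygen, and C8 is the terminal alkene carbon. One bond forms, C5-C3, and C8-C5 falls to a single bond. In the product C8 is a radical methylene group attached to the new ring. In kind, the step is an attack of an aryl radical on an allyl group that makes a five-membered ring.

What should one expect from the structures? The forecaster reasoned that gaining a carbon-carbon sigma bond at the cost of an alkene pi bond would make the step strongly exothermic. It reasoned that the aryl radical would be very reactive because its unpaired electron would sit in an in-plane orbital with strong sigma character. The forecaster concluded that the transition state would be early and the barrier small. The forecaster judged that the quinazoline group next to C3 would raise the barrier a little. The forecaster reasoned that an early transition state would keep the forming C5-C3 bond long. It expected the tether to shorten that bond somewhat compared with an intermolecular case.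

Next question: how far apart are C5 and C3 at the saddle? The calculation yields C5-C3 of length 2.31 Å in the transition state, beside C8-C5 at 1.34 Å at the transition state. For comparison, the two flanking structures have a C8-C5 length of 1.32 Å at the reactant end and C8-C5 measuring 1.48 Å at the product end of the path. The blind forecast of 2.26 Å for C5-C3 in the transition structure turned out 0.05 Å too short.

Now the energies. Barriers count from the minimum at the start of the path, as gas-phase electronic energy. The structures and energies were obtained with a neural network potential named OrbMol v2. This step has a barrier of 3.5 kcal/mol. The blind forecast of 6.0 kcal/mol for the barrier came out 2.5 kcal/mol too high. Overall, the step comes with a reaction energy of -32.9 kcal/mol, from one end of the path to the other. The path was traced from one starting conformer. The potential was trained to match ωB97M-V with def2-TZVPD.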